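`C[S:3]Cc1ccccc1F.CO[CH2:8][Br:1]`

Notes to self on a sulfur and a bromomethyl carbon. S3 carries a methyl group and a benzyl group, and the benzyl ring has a fluorine on the carbon next to the one bearing the side chain. C8 is a methylene carbon with Br1 on one side and the methoxy oxygen on the other. As drawn: `C[S:3]Cc1ccccc1F.CO[CH2:8][Br:1]>>CO[CH2:8][S@@+:3](C)Cc1ccccc1F.[Br-:1]`. As drawn, from left to right, this step is a bimolecular alkylation of a sulfide by an alkyl halide to a sulfonium salt. On the right, S3 has three carbons on it and a positive charge, and Br1 stands alone as bromide. So S3-C8 forms and C8-Br1 breaks in the same step.

From the structures the forecaster reasoned that the methoxy oxygen on C8 would donate a lone pair into the orbital emptied as bromide leaves. The forecaster argued that C8 could then shed bromide with less help from S3 than an ordinary alkyl halide would need. It expected C8-Br1 to stretch considerably with S3-C8 still long and weak. The bond to bromine should then change ahead of the bond to sulfur. The forecaster judged the sulfur a competent nucleophile and both partners activated, and it expected an exothermic step with a low barrier. It reasoned that an exothermic step led by the leaving group should have an early saddle point. The forecaster expected no intermediate, and it pictured the cation character being captured in a single stage.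

Now the path. What follows is electronic energy at B3LYP-D3(BJ)/ma-def2-SVP (with p functions on hydrogen) in a conductor-like polarizable continuum model of acetonitrile wherever nothing else is named, with each barrier counted from the complex of the two partners; the geometries were optimised in that medium too. Bond orders are Wiberg bond orders in the IAO basis. S3-C8 and C8-Br1 are the two bonds to watch. In the calculation, at 1% of the stretch of the path in which the bonds change the electronic energy at B3LYP-D3(BJ)/ma-def2-SVP (with p functions on hydrogen) in a conductor-like polarizable continuum model of acetonitrile is 1.5 kcal/mol above the complex of the two partners, with S3-C8 at 3.27 Å (bond order 0.02), C8-Br1 at 2.17 Å (0.76).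

Where does the transition state lie? The transition state lies at 50% of the stretch of the path in which the bonds change. The blind forecast that the transition state would be early does not hold: the two forming and breaking bonds have made 51% of their change in bond order at the transition state, on average: by that measure (under 40% early, over 60% late) it is central; where it lies on the way, in per cent of the stretch, is another measure.

How high is the climb? The calculation gives a barrier in electronic energy above the complex of the two partners at ωB97M-V/def2-TZVP//B3LYP-D3(BJ)/ma-def2-SVP (with p functions on hydrogen) in a conductor-like polarizable continuum model of acetonitrile that comes to 10.4 kcal/mol. Beside it stands a barrier in electronic energy above the complex of the two partners at B3LYP-D3(BJ)/ma-def2-SVP (with p functions on hydrogen) in a conductor-like polarizable continuum model of acetonitrile that comes to 6.2 kcal/mol. The blind forecast of 9.0 kcal/mol for the barrier in electronic energy above the complex of the two partners at B3LYP-D3(BJ)/ma-def2-SVP (with p functions on hydrogen) in a conductor-like polarizable continuum model of acetonitrile was 2.8 kcal/mol too high.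

Do the two bonds change together or one after the other? The blind forecast that C8-Br1 would change before S3-C8 along the path holds: along the path S3-C8 lags behind C8-Br1. C8-Br1 reaches half of its change at 33% of the stretch of the path in which the bonds change, and S3-C8 reaches half of its change at 66% of that stretch.

On the shape of the path, the blind forecast that the path would run in one stage holds: the path has a single stage.

Back to S3-C8 and C8-Br1: at 100% of the stretch of the path in which the bonds change the electronic energy at B3LYP-D3(BJ)/ma-def2-SVP (with p functions on hydrogen) in a conductor-like polarizable continuum model of acetonitrile is 0.9 kcal/mol above the complex of the two partners, with S3-C8 at 1.98 Å (bond order 0.80), C8-Br1 at 3.35 Å (0.02). At 100% of that stretch the path is not yet at its end: the energy there lies 4.7 kcal/mol above the minimum at the product end of the path. The whole path has a -3.8 kcal/mol reaction energy in electronic energy between the minima at the two ends of the path at B3LYP-D3(BJ)/ma-def2-SVP (with p functions on hydrogen) in a conductor-like polarizable continuum model of acetonitrile.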